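The two reactants, `C[NH:7][C:6](=[O:2])/[C:4](N)=[N:3]\O` and `C/[C:4](=[N:3]/O)[C:6](=[O:2])[NH:7]C`, carry the same chain of reacting atoms. The amide nitrogen N7, which bears a methyl group and one hydrogen, is bonded to the carbonyl carbon C6. C6 bears the oxygen O2 and is joined to C4. C4 is doubly bonded to the oxime nitrogen N3, and N3 bears a hydroxyl group. The one position that varies is the remaining substituent on C4: an amino group in the amino member, a methyl group in the methyl member. C4 neither receives a new partner nor gives one up, but it stands next to both C6 and N3. In the step, written for the amino member as `C[NH:7][C:6](=[O:2])/[C:4](N)=[N:3]\O>>C[NH:7][N:3](O)[C:4](N)=[C:6]=[O:2]`, N7-C6 breaks and N7-N3 forms. As drawn, C6-C4 rises to a double bond and C4-N3 drops to a single bond, which leaves a ketene unit and a nitrogen-nitrogen link in `CNN(O)C(N)=C=O` and `CNN(O)C(C)=C=O`. At the transition state, four of the five labelled atoms form a ring, and one changing bond lies outside it.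

From the structures alone, the forecaster reasoned that a methyl group on C4 would be close to a spectator. The amino group was expected to act as a donor conjugated to the bonds that reorganise. The forecaster thought that this donation would stabilise the reactant, and it reasoned that this would count against the amino member. The forecaster argued that C6 and its link to C4 should be short of electrons at the transition state, so a donor on C4 should steady that segment. It expected this second effect to outweigh the ground-state one, so the amino member should react over the lower barrier by a moderate margin.

For the numbers, energies are given in electronic energy at ωB97M-V/def2-TZVP//B3LYP-D3(BJ)/def2-SVP in the gas phase, unless something else is named, and a barrier is counted from the minimum at the reactant end of the path. On which member lies below the other: the blind forecast that the amino member would have the lower barrier does not hold: the barrier in electronic energy above the minimum at the reactant end of the path at ωB97M-V/def2-TZVP//B3LYP-D3(BJ)/def2-SVP in the gas phase for the amino member, 88.1 kcal/mol, is higher than that for the methyl member, 84.4 kcal/mol. Put as one difference, the barrier in electronic energy above the minimum at the reactant end of the path at ωB97M-V/def2-TZVP//B3LYP-D3(BJ)/def2-SVP in the gas phase of the amino member lies 3.7 kcal/mol above that of the methyl member. The blind forecast of 3.0 kcal/mol for the gap by which the amino member would lie below the other, both barriers taken in electronic energy above the minimum at the reactant end of the path at ωB97M-V/def2-TZVP//B3LYP-D3(BJ)/def2-SVP in the gas phase, came out 6.7 kcal/mol too large.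

The geometry's own level can be consulted as well. There the amino member has a barrier of 85.9 kcal/mol in electronic energy above the minimum at the reactant end of the path at B3LYP-D3(BJ)/def2-SVP in the gas phase for the amino member. The methyl member has a barrier of 81.2 kcal/mol in electronic energy above the minimum at the reactant end of the path at B3LYP-D3(BJ)/def2-SVP in the gas phase for the methyl member.

Next come the two bonds to N7 at the saddle point. As to terms, the bond orders are of Wiberg's kind, in the IAO basis, at B3LYP-D3(BJ)/def2-SVP. In the optimised structures, the two members are about the same in the N7-N3 distance, the N7-C6 distance, the share of its change in bond order that N7-N3 has made and the share of its change in bond order that N7-C6 has made, all at the transition state. Along the path, the transition state is central in both members. What remains is where the step ends: the reaction energy in electronic energy between the minima at the two ends of the path at ωB97M-V/def2-TZVP//B3LYP-D3(BJ)/def2-SVP in the gas phase for the amino member, 58.6 kcal/mol, is higher than that for the methyl member, 50.9 kcal/mol.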